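Look at the two partners as drawn, `COC(=O)[c:6]1o[cH:8][cH:5][cH:3]1` and `COC(=O)C[CH:9]=[O:7]`. In the five-membered ring, C6 carries the ester group and sits next to the ring oxygen; C8, on the other side of that oxygen, carries a hydrogen. C3 and C5 complete the ring. In the other molecule, C9 is the aldehyde carbon, double-bonded to O7, and it carries a methylene end that leads to a second ester group.

Now the whole step: `COC(=O)[c:6]1o[cH:8][cH:5][cH:3]1.COC(=O)C[CH:9]=[O:7]>>COC(=O)C[C@H:9]1[C@@:6]2(C(=O)OC)O[C@H:8]([CH:5]=[CH:3]2)[O:7]1`. What changes? C6-C9 forms and C8-O7 forms, so C9 and O7 span the ring between C6 and C8. C9-O7 drops to a single bond, and C3-C5 rises to a double bond. As drawn, from left to right, this step is a hetero-Diels-Alder reaction of a diene with a heterodienophile.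

Where do the energies come from? The saddle point and the minima on both sides were optimised at B3LYP-D3(BJ)/def2-SVP, and every other level you meet here is a single point on those geometries. So ask three things. How high is the barrier, where do the two sides lie relative to each other, and how far do these numbers differ from level to level?

Unless something else is named, an energy here is an electronic energy at B3LYP-D3(BJ)/def2-SVP in the gas phase and a barrier is counted from the separated molecules. At the geometry's own level, the calculation gives a barrier that comes to 20.1 kcal/mol above the separated molecules, in electronic energy at B3LYP-D3(BJ)/def2-SVP in the gas phase. For the step as a whole, you get a 4.6 kcal/mol reaction energy between the separate, relaxed molecules of the two sides, in electronic energy at B3LYP-D3(BJ)/def2-SVP in the gas phase.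

What happens when you keep the basis set and change the functional? The first single point returns a barrier that comes to 16.5 kcal/mol above the separated molecules, in electronic energy at PBE0-D3(BJ)/def2-SVP//B3LYP-D3(BJ)/def2-SVP in the gas phase. Beside it stands a -2.7 kcal/mol reaction energy between the separate, relaxed molecules of the two sides, in electronic energy at PBE0-D3(BJ)/def2-SVP//B3LYP-D3(BJ)/def2-SVP in the gas phase. In electronic energy in the gas phase, the change from B3LYP-D3(BJ)/def2-SVP to PBE0-D3(BJ)/def2-SVP//B3LYP-D3(BJ)/def2-SVP lowers the barrier, counted from the separated molecules, by 3.6 kcal/mol.

Now take another functional, with the basis set still kept. This single point brings a barrier that comes to 21.1 kcal/mol above the separated molecules, in electronic energy at ωB97X-D/def2-SVP//B3LYP-D3(BJ)/def2-SVP in the gas phase. The two sides of the step are separated by a 0.4 kcal/mol reaction energy between the separate, relaxed molecules of the two sides, in electronic energy at ωB97X-D/def2-SVP//B3LYP-D3(BJ)/def2-SVP in the gas phase. In electronic energy in the gas phase, the change from B3LYP-D3(BJ)/def2-SVP to ωB97X-D/def2-SVP//B3LYP-D3(BJ)/def2-SVP moves the barrier, counted from the separated molecules, by 1.0 kcal/mol: the two values count as about the same.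

And when functional and basis set both change? The final single point yields a barrier that comes to 21.4 kcal/mol above the separated molecules, in electronic energy at ωB97M-V/def2-TZVP//B3LYP-D3(BJ)/def2-SVP in the gas phase. With it comes a 0.1 kcal/mol reaction energy between the separate, relaxed molecules of the two sides, in electronic energy at ωB97M-V/def2-TZVP//B3LYP-D3(BJ)/def2-SVP in the gas phase. In electronic energy in the gas phase, the change from B3LYP-D3(BJ)/def2-SVP to ωB97M-V/def2-TZVP//B3LYP-D3(BJ)/def2-SVP raises the barrier, counted from the separated molecules, by 1.3 kcal/mol.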